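Which bonds change between the named atoms in `c1coc([S@@:2]([S:1][CH3:9])=[O:5])n1>>[CH2:9]=[S:1].c1coc([S:2][OH:5])n1`, and what margin is kept on a further step of its class?

As drawn, from left to right, this step is a syn elimination of a thiosulfinate over five centres, giving a thiocarbonyl compound and a sulfenic acid.

In the thiosulfinate `[CH3:9][S:1][S@@:2](=[O:5])c1ncco1`, S2 is a stereocentre as drawn. It carries a doubly bonded O5 and an oxazole ring, joined at the ring carbon between the ring oxygen and the ring nitrogen. Its third partner is S1, which bears the methyl carbon C9, and H9 is one of the three hydrogens on C9. H9 passes from C9 to O5: H9-C9 breaks and H9-O5 forms. S1-S2 breaks and C9-S1 rises to a double bond, giving thioformaldehyde `C=S`. S2-O5 drops to a single bond, giving the sulfenic acid `[OH:5][S:2]c1ncco1`, in which S2 has two partners, the ring carbon and O5.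

The geometries are those optimised in the gas phase, and a solvent model enters by single-point energies on them; a barrier is counted from the reactant at its lowest located minimum; the level is B3LYP-D3(BJ)/def2-SVP throughout, and the kind of energy is electronic.

From a conductor-like polarizable continuum model of acetonitrile to the SMD (solvation model based on density) continuum model of acetonitrile this step's barrier goes from 17.4 kcal/mol to 17.1 kcal/mol: the change of model shifts the barrier by -0.3 kcal/mol.

Looking at all 89 counted steps of this class, this change of model moves the barrier by -0.5 kcal/mol in the median; -0.7 kcal/mol to -0.3 kcal/mol covers eight of ten steps; this step belongs to those counted and lies at the upper edge of that span.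

Turning to a further step of this class, its barrier in the conductor-like model of acetonitrile less 0.5 kcal/mol stands for the one in the SMD model of acetonitrile; the margin on that is 0.2 kcal/mol, the farthest that the span runs from its median; the margin tells how well the one model's barrier can stand in for the other's, nothing on either model's accuracy.

With this step's own numbers the rule reads 17.4 kcal/mol less 0.5 kcal/mol, or 16.9 kcal/mol, beside 17.1 kcal/mol computed in the SMD model of acetonitrile, so that 0.2 kcal/mol lies between the two, inside the margin; had nothing been taken off, 0.3 kcal/mol would lie between the two. Oxidised sulfur needs a larger basis than def2-SVP. On the same geometries the more reliable ωB97M-V/def2-TZVP puts this step's gas-phase barrier 11.8 kcal/mol higher than B3LYP-D3(BJ)/def2-SVP does.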